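`C[Si:7]c1ccccc1.C[SiH3:8]`

First thought, on seeing the structures: Si7 in `C[Si:7]c1ccccc1.C[SiH3:8]>>C[Si@H:7](c1ccccc1)[SiH2:8]C` bears only a methyl group and a phenyl ring, while Si8 bears a methyl group and three hydrogens, one of them H8. On the right of the arrow, Si7 holds four neighbours: the methyl group, the phenyl ring, Si8 and the former H8.

As drawn, from left to right, this step is an insertion of a silylene into the Si-H bond of a hydrosilane.

Of the two molecules, partner A is `C[Si:7]c1ccccc1`, which bears Si7, and partner B is `C[SiH3:8]`, which bears H8 and Si8. Reading the drawing, the Si7-Si8 bond forms, the Si7-H8 bond forms and the Si8-H8 bond breaks.

What should such a pair do when it meets? The forecaster pictured Si7 with a lone pair and an empty orbital. It reasoned that this orbital would be strongly electrophilic and that the Si8-H8 bond would be weak and polarizable. The forecaster concluded that the two should meet with little hindrance. The phenyl ring should donate into the empty orbital and tame it somewhat. The barrier above the separated molecules was expected to stem from that ring.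

What would the transition state look like? The forecaster argued that an easy and strongly exothermic step would place it early. At that point H8 should have only begun to bridge toward Si7. The Si7-H8 distance should stand clearly beyond a normal silicon-hydrogen bond. The Si7-Si8 distance should stand well beyond the eventual single bond.

How high is the barrier? What follows is enthalpy at ωB97M-V/def2-TZVP on geometries from B3LYP-D3(BJ)/def2-SVP in the gas phase wherever nothing else is named, with each barrier counted from the separated molecules. The calculation arrives at a 3.0 kcal/mol barrier in enthalpy above the complex of the two partners at ωB97M-V/def2-TZVP//B3LYP-D3(BJ)/def2-SVP in the gas phase. Beside it stands a -3.2 kcal/mol barrier in enthalpy above the separated molecules at ωB97M-V/def2-TZVP//B3LYP-D3(BJ)/def2-SVP in the gas phase. The blind forecast of 3.0 kcal/mol for the barrier in enthalpy above the separated molecules at ωB97M-V/def2-TZVP//B3LYP-D3(BJ)/def2-SVP in the gas phase came out 6.2 kcal/mol too high. The separated molecules first bind to a complex that lies 6.2 kcal/mol below them; the saddle point lies above that complex and below the separated molecules: hence the minus sign.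

What separates the two ends of the step? Here the calculation has a -47.7 kcal/mol reaction energy in enthalpy between the separate, relaxed molecules of the two sides at ωB97M-V/def2-TZVP//B3LYP-D3(BJ)/def2-SVP in the gas phase.

Next comes the geometry, one bond at a time, beginning with the link between the two silicon atoms. The optimised structure has Si7-Si8 at 2.45 Å at the transition state, and the path ends with Si7-Si8 at 2.35 Å at the product end of the path. The blind forecast of 2.95 Å for Si7-Si8 at the transition state came out 0.50 Å too long.

The hydrogen comes next. Its new bond appears as Si7-H8 at 1.73 Å, with Si7-H8 at 1.50 Å at the product end of the path. The blind forecast of 1.78 Å for Si7-H8 at the transition state came out 0.05 Å too long, which counts as a hit.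

The third bond completes the geometry. The path starts with Si8-H8 at 1.54 Å at the reactant end of the path and reaches Si8-H8 at 1.67 Å at the transition state. Si7-H8 at the transition state, 1.73 Å, is longer than Si8-H8, 1.67 Å.

Where does the charge go on the way up to the saddle point? The bond orders are of Wiberg's kind, in the IAO basis and the charges are IAO charges, at B3LYP-D3(BJ)/def2-SVP. Between the partners, partner A has taken up 0.10 e of charge at the transition state, and partner B has given up 0.10 e of charge at the transition state. Atom by atom, the path has a charge of 0.39 e on Si7 at the reactant end of the path and a charge of 0.37 e on Si7 at the transition state. The second silicon shows a charge of 0.72 e on Si8 at the reactant end of the path and a charge of 0.66 e on Si8 at the transition state. The migrating hydrogen shows a charge of -0.14 e on H8 at the reactant end of the path and a charge of -0.06 e on H8 at the transition state.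

What does it cost each molecule to take on its shape at the saddle point? The silylene side comes to an electronic distortion energy of partner A of 2.0 kcal/mol at B3LYP-D3(BJ)/def2-SVP in the gas phase. The silane side comes to an electronic distortion energy of partner B of 15.2 kcal/mol at B3LYP-D3(BJ)/def2-SVP in the gas phase. Against these costs stands an electronic interaction energy of -20.0 kcal/mol between the two distorted partners at the transition state at B3LYP-D3(BJ)/def2-SVP in the gas phase.

How do the frontier orbitals of the two molecules line up? Partner A has the HOMO of partner A at -5.7 eV at B3LYP-D3(BJ)/def2-SVP and the LUMO of partner A at -2.5 eV at B3LYP-D3(BJ)/def2-SVP. Partner B has the HOMO of partner B at -8.9 eV at B3LYP-D3(BJ)/def2-SVP and the LUMO of partner B at 1.0 eV at B3LYP-D3(BJ)/def2-SVP. Across the pair lie a gap of 6.7 eV from the HOMO of partner A to the LUMO of partner B at B3LYP-D3(BJ)/def2-SVP and a gap of 6.5 eV from the HOMO of partner B to the LUMO of partner A at B3LYP-D3(BJ)/def2-SVP.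

The last question is how far the three bonds have come. Their values at the saddle point are a bond order of 0.58 for Si7-Si8 at the transition state, a bond order of 0.50 for Si7-H8 and a bond order of 0.45 for Si8-H8. Along the path the bonds change in one stage. Si7-Si8 has covered 53% of the way to its product bond order at the transition state; Si7-H8 has covered 40% of the way to its product bond order; Si8-H8 has covered 39% of the way to its product bond order. On average the three forming and breaking bonds stand at 44% of their change in bond order. The blind forecast that the transition state would be early does not hold: the saddle point is central.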